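The reaction is `CO[C:4]1=[CH:9]CCC[C@@H:2]1[N:7]=[N+:8]=[N-:3]>>CO[C:4]1=[CH:2]CCC[C@H:9]1[N:3]=[N+:8]=[N-:7]`. The six-membered carbocycle carries a methoxy group on C4, and C4 is joined by the ring double bond to C9, which bears one hydrogen. The azide group stands on C2, the ring carbon next to C4; it is bound through N7, and its terminal nitrogen is N3. On the right-hand side the azide group stands on C9, now bound through N3, and the ring double bond runs from C4 to C2, with the methoxy group still on C4. Reading the two sides against each other, N3-C9 forms and N7-C2 breaks; C4-C9 drops to a single bond and C2-C4 rises to a double bond. The step drawn here, read from left to right, is a [3,3]-sigmatropic shift of an allylic azide (Winstein rearrangement). The two sides of this step are mirror images of one molecule, which a drawing without stereo marks does not show: the step is degenerate. How high is the saddle point that separates the two sides? Which number stands for that height, when one saddle point can be quoted in several kinds of energy and from several starting points? In what comes next, barriers are counted from the reactant at its lowest located minimum; unless something else is named they are given in electronic energy, in the gas phase, at ωB97M-V/def2-TZVP//B3LYP-D3(BJ)/def2-SVP. On that count the step has a barrier of 31.6 kcal/mol in electronic energy above the reactant at its lowest located minimum at ωB97M-V/def2-TZVP//B3LYP-D3(BJ)/def2-SVP in the gas phase. The next kind of energy carries the zero-point term, and the step then has a barrier of 30.2 kcal/mol in electronic energy with zero-point energy above the reactant at its lowest located minimum at ωB97M-V/def2-TZVP//B3LYP-D3(BJ)/def2-SVP in the gas phase. Enthalpy is the kind that comes after it, and here the step shows a barrier of 30.0 kcal/mol in enthalpy above the reactant at its lowest located minimum at ωB97M-V/def2-TZVP//B3LYP-D3(BJ)/def2-SVP in the gas phase. The free energy of activation is the difference in Gibbs free energy between the transition state and the starting minimum, the quantity that enters the rate constant of transition-state theory. The harmonic treatment yields a barrier of 31.0 kcal/mol in free energy (harmonic, 1 atm) above the reactant at its lowest located minimum at ωB97M-V/def2-TZVP//B3LYP-D3(BJ)/def2-SVP in the gas phase. Going from electronic energy to free energy (harmonic, 1 atm) at B3LYP-D3(BJ)/def2-SVP in the gas phase moves the barrier, counted from the reactant at its lowest located minimum, by 0.6 kcal/mol, which counts as about the same. Treating the low modes after Grimme yields a barrier of 30.6 kcal/mol in free energy (low modes after Grimme, 1 atm) above the reactant at its lowest located minimum at ωB97M-V/def2-TZVP//B3LYP-D3(BJ)/def2-SVP in the gas phase. With the other standard state, the harmonic treatment yields a barrier of 31.0 kcal/mol in free energy (harmonic, 1 M) above the reactant at its lowest located minimum at ωB97M-V/def2-TZVP//B3LYP-D3(BJ)/def2-SVP in the gas phase. The treatment after Grimme, with that same standard state, yields a barrier of 30.6 kcal/mol in free energy (low modes after Grimme, 1 M) above the reactant at its lowest located minimum at ωB97M-V/def2-TZVP//B3LYP-D3(BJ)/def2-SVP in the gas phase. From where else can the count begin? The path has a minimum of its own at its reactant end, and a second starting point lies there. That zero gives a barrier of 30.1 kcal/mol in electronic energy above the minimum at the reactant end of the path at ωB97M-V/def2-TZVP//B3LYP-D3(BJ)/def2-SVP in the gas phase. Where does the step lead? The step has a reaction energy in electronic energy between the minima at the two ends of the path at ωB97M-V/def2-TZVP//B3LYP-D3(BJ)/def2-SVP in the gas phase that comes to 2.7 kcal/mol. It also has a reaction energy in electronic energy between the minima at the two ends of the path at B3LYP-D3(BJ)/def2-SVP in the gas phase that comes to 2.7 kcal/mol.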